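Let's start with what is on the board. In `C[C:8](Cl)=[C:9]=O`, C8 carries a methyl group and a chlorine and is doubly bonded to C9, and C9 is doubly bonded to its oxygen. In `CC(C)[CH:1]=[O:6]`, C1 carries an isopropyl group and a hydrogen and is doubly bonded to O6. The product, `CC(C)[C@@H:1]1[O:6][C:9](=O)[C@:8]1(C)Cl`, is a four-membered ring of C1, C8, C9 and O6, with the methyl group and the chlorine still on C8, the isopropyl group still on C1, and a carbonyl oxygen still on C9.

So we can do the bookkeeping from the drawings. Two bonds form, C8-C1 and C9-O6. C8-C9 drops to a single bond, and C1-O6 drops to a single bond.

The saddle point for this step and the minima on both sides are optimised at B3LYP-D3(BJ)/def2-SVP. Every other level on our board is a single point on those structures. That leaves us two questions. How high is this saddle point above the two molecules we start from? And how far does that number differ from level to level?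

Unless something else is named, an energy here is an electronic energy at B3LYP-D3(BJ)/def2-SVP in the gas phase, and a barrier is counted from the separated molecules. The optimisation's own numbers come first: the saddle point has a barrier in electronic energy above the separated molecules at B3LYP-D3(BJ)/def2-SVP in the gas phase that comes to 16.3 kcal/mol. Now we take the remaining levels one by one. The first gives a barrier in electronic energy above the separated molecules at B3LYP/6-31G(d)//B3LYP-D3(BJ)/def2-SVP in the gas phase that comes to 22.5 kcal/mol. The second gives a barrier in electronic energy above the separated molecules at M06-2X/6-311+G(d,p)//B3LYP-D3(BJ)/def2-SVP in the gas phase that comes to 20.6 kcal/mol. The third gives a barrier in electronic energy above the separated molecules at ωB97X-D/def2-SVP//B3LYP-D3(BJ)/def2-SVP in the gas phase that comes to 20.5 kcal/mol.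

What about the two ends of the step? We begin again with the optimisation's own numbers, which give a reaction energy in electronic energy between the separate, relaxed molecules of the two sides at B3LYP-D3(BJ)/def2-SVP in the gas phase that comes to -39.9 kcal/mol. The first of the remaining levels gives a reaction energy in electronic energy between the separate, relaxed molecules of the two sides at B3LYP/6-31G(d)//B3LYP-D3(BJ)/def2-SVP in the gas phase that comes to -32.8 kcal/mol. The second gives a reaction energy in electronic energy between the separate, relaxed molecules of the two sides at M06-2X/6-311+G(d,p)//B3LYP-D3(BJ)/def2-SVP in the gas phase that comes to -39.9 kcal/mol. The third gives a reaction energy in electronic energy between the separate, relaxed molecules of the two sides at ωB97X-D/def2-SVP//B3LYP-D3(BJ)/def2-SVP in the gas phase that comes to -44.7 kcal/mol.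

Now we set each barrier beside the one from the optimisation, keeping the same order. Starting at the top of our list, in electronic energy in the gas phase, the change from B3LYP-D3(BJ)/def2-SVP to B3LYP/6-31G(d)//B3LYP-D3(BJ)/def2-SVP raises the barrier, counted from the separated molecules, by 6.2 kcal/mol. On the next line, in electronic energy in the gas phase, the change from B3LYP-D3(BJ)/def2-SVP to M06-2X/6-311+G(d,p)//B3LYP-D3(BJ)/def2-SVP raises the barrier, counted from the separated molecules, by 4.3 kcal/mol. And on the last line, in electronic energy in the gas phase, the change from B3LYP-D3(BJ)/def2-SVP to ωB97X-D/def2-SVP//B3LYP-D3(BJ)/def2-SVP raises the barrier, counted from the separated molecules, by 4.1 kcal/mol.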